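How far along the path from reactant to product does the saddle point of this step lie, and does the step stand with the others of its class?

The groups on the reacting atoms are read off the reaction as drawn, `C[B:3](C)[CH2:5][C:1](c1cccnc1)=[O:8]>>C[B:3](C)[O:8][C:1](c1cccnc1)=[CH2:5]`. On the left, B3 bears two methyl groups and C5. C5 is a methylene carbon, with B3 on one side and the carbonyl carbon C1 on the other, and two hydrogens as its remaining substituents. C1 carries O8 as its carbonyl oxygen and also bears a pyridine ring. That ring has six ring atoms, one of them nitrogen, and one ring carbon stands between the nitrogen and the carbon of attachment. On the right, B3 bears the same two methyl groups, now with O8 as its third partner. O8 links B3 to C1, and C1 keeps the pyridine ring and is doubly bonded to C5, which has become a terminal methylene group.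

The step drawn here, read from left to right, is a 1,3-shift of boron from carbon to oxygen in an alpha-boryl ketone.

Reactant and product are isomers: one molecule, with no partner, and the same atoms connected differently. Four atoms take part in the change. In the reactant they form an open chain in the order B3, C5, C1, O8; in the product the chain runs C5, C1, O8, B3. The bond B3-O8 forms. The bond B3-C5 breaks. C5-C1 rises to a double bond, and C1-O8 drops to a single bond. One bond therefore forms and one breaks, while two others change their order. Boron has three partners on both sides, and the exchange of C5 for O8 is its whole change. Neither structure carries a formal charge, and no bond of the pyridine ring or of the methyl groups changes. B3-O8 and B3-C5 are the two bonds drawn as forming and breaking, and their progress along the path is what the question asks about.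

A bond's progress is the share made of its change in Wiberg bond order from end to end of the path; the energies, electronic, in the gas phase, at B3LYP-D3(BJ)/def2-SVP, count from the minimum at the reactant end of the path. 8.4 kcal/mol is the barrier, -18.3 kcal/mol the reaction energy. The saddle point has B3-O8 at 1.57 Å (bond order 0.71) and B3-C5 at 1.89 Å (bond order 0.55). 51%: so far, on the mean, the two forming and breaking bonds have come at the saddle point; over 59 steps of the class, computed alike, the median is 52%, and the middle eight tenths run from 49% to 54%: this step lies inside that span. Up to a reaction energy of -13.4 kcal/mol, their median, these steps make up the more downhill half, with saddle points at a median of 51%; the other half at 52%: within a point of each other: in this class the two halves do not part; this step is of the more downhill half. Beside two other classes computed alike, from the most downhill on, each with its median reaction energy and the median of how far the bonds have come at its saddle points: 249 steps of the kind a 1,3-dipolar cycloaddition of a diazo compound to an alkyne: -44.3 kcal/mol, 26%; this step's own class, 59 steps: -13.4 kcal/mol, 52%; 146 steps of the kind a 1,3-silyl shift of an allylsilane: +4.1 kcal/mol, 51%. In 51 of every 100 steps of this step's class the bond that stands in B3-O8's place is further along at the saddle point than the one in B3-C5's, in 0 the other way round; in 49 the two are level or no call can be made; in this step B3-O8 is the further along. Eight of ten or more of the steps of this step's class keep within 3 points of its median; allow for as much on a next step of the class.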